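What happens to the atoms in this step, and how far does its barrier depend on the kind of calculation?

Begin with the groups on and next to the reacting atoms, in the reaction as drawn: `C=[C:9](C)/[C:5](=[C:2](/N)O)[NH2:6]>>C=[C:9](C)[C:2](N)(O)[C-:5]=[NH2+:6]`. A class means here the same pattern of bonds that form, break or change their order, between the same elements; its members are steps of two public data sets, computed anew.

The reactant is an open-chain molecule built around the carbon-carbon double bond C2-C5, and neither end of that bond carries a hydrogen atom. C2 bears an amino group and a hydroxyl group. C5 bears a second amino group, whose nitrogen is N6, and it also bears C9. C9 is itself an alkene carbon: it holds a methyl group and is joined by a double bond to a methylene end. Two nitrogen atoms and one oxygen atom therefore stand directly on the two carbons of the central double bond, and the reactant as drawn has no formal charge on any atom.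

Four bonds change: one forms, one breaks, and two change their order. C5-C9 breaks and C2-C9 forms in the same step, so C9 passes from C5 to the neighbouring carbon C2, taking its methyl group and its methylene end with it. C2-C5 drops to a single bond, and C5-N6 rises to a double bond. No bond to hydrogen changes. At the saddle point C2, C5 and C9 form a ring of three atoms, and the C5-N6 bond lies outside that ring.

New in the product is a C2 with four single bonds, to C5, C9, the amino group and the hydroxyl group. C5 now bears C2 and N6 alone, with a formal negative charge on C5 and a formal positive charge on N6.

Gas phase, electronic energies, barriers from the minimum at the reactant end of the path; the geometries come from B3LYP-D3(BJ)/def2-SVP.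

This step's barrier reads 63.9 kcal/mol at M06-2X/def2-TZVP and 63.4 kcal/mol at ωB97M-V/def2-TZVP, a move by -0.5 kcal/mol.

For that change the class's median is -0.3 kcal/mol over 116 steps computed alike; eight of ten lie between -1.1 kcal/mol and +0.6 kcal/mol; this step lies inside that span.

Between M06-2X/def2-TZVP and ωB97M-V/def2-TZVP the class's median move is small, -0.3 kcal/mol: on a next step of this class computed alike it is the allowance that counts: 0.9 kcal/mol around the barrier at M06-2X/def2-TZVP with the median added, as in eight of ten or more of these steps.

On this step itself 63.9 kcal/mol with the median added gives 63.6 kcal/mol, 0.2 kcal/mol from the 63.4 kcal/mol at ωB97M-V/def2-TZVP: within that allowance; without the median added the miss is 0.5 kcal/mol; this step is one of the 116 steps counted.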